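`CC(=O)O[CH2:11][C@H:8]1[O:1][C@H:2]([S:7]C2=NC(=C(C)C)C(=O)N2c2ccccc2)[C@@H:10]([O:4]C(C)=O)[C@@H:3]([O:6]C(C)=O)[C@@H:9]1[O:5]C(C)=O`

Around the ring we find an acetoxymethyl group on C8, acetoxy groups on C9, C3 and C10, and a sulfur, S7, on C2 that ties the sugar to an imidazolone carrying a phenyl group and an isopropylidene. We draw the whole molecule on the board: `CC(=O)O[CH2:11][C@H:8]1[O:1][C@H:2]([S:7]C2=NC(=C(C)C)C(=O)N2c2ccccc2)[C@@H:10]([O:4]C(C)=O)[C@@H:3]([O:6]C(C)=O)[C@@H:9]1[O:5]C(C)=O`. The moving part is the ring itself, C8-C9-C3-C10-C2-O1, with O1 bonded back to C8. What happens here is a tetrahydropyran ring moving out of its chair. We treat the acetates and the imidazolone as passengers on that ring. The origin of both geometries and energies is the neural network potential OrbMol v2. Before we look at its output, we put a blind forecast on the board.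

The forecaster saw a comfortable chair, with the groups on C8, C9 and C3 equatorial and S7 axial beside O1, keeping the overlap of an oxygen lone pair with the carbon–sulfur antibonding orbital. It judged that O4 and S7 lay anti on opposite ring faces without clashing, and that the aryl imidazolone would simply swing along. Leaving the chair, it reasoned, demanded eclipsing around several ring bonds, a cost eased a little by the ring oxygen, whose bonds have fewer eclipsing partners. It added cost for the adjacent acetoxy-type groups, whose gauche relationships tighten as the ring flattens, and for the weakened overlap as S7 moved toward a pseudo-equatorial position. Against this it set relief from the long carbon–sulfur bond, from released axial contacts at C2 and C10, and from new dispersive contacts of the acetate carbonyls. It therefore placed the barrier near the usual cost of reaching a half-chair, and the end state a little below the value for a simple ring, as the diaxial pair gained some relief.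

Now we turn to the calculation. The ring starts as a chair and ends as a twist-boat. In the chair, C11 on C8 is equatorial, O5 on C9 is equatorial, O6 on C3 is equatorial, O4 on C10 is axial and S7 on C2 is axial. A chair with an axial group need not be the lower of the ring's two chairs. The potential mimics ωB97M-V in def2-TZVPD. We sketch the ring at each point of the path. At the top the ring's puckering amplitude comes to 0.53 Å; it is 0.54 Å in the chair and 0.68 Å in the twist-boat. Barriers start from the starting form, in gas-phase electronic energy, unless noted. The calculation gives a climb of 5.5 kcal/mol in electronic energy to the saddle point. The path began from a single starting conformer. The guess of 9.5 kcal/mol for the barrier in electronic energy ended up 4.0 kcal/mol too high. The end lies 4.2 kcal/mol above the start in electronic energy. The guess of 5.0 kcal/mol for the end minus the start in electronic energy proved 0.8 kcal/mol too high. The same profile holds 1.3 kcal/mol in electronic energy for the reverse step. Beside these we write 6.9 kcal/mol as the free energy of activation at 298 K (Grimme's treatment of low modes). In free energy at 298 K the end lies at 5.2 kcal/mol against the start. The step stops short of the inverted chair, which was left out.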